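A: Both reactants carry a four-membered ring: `CO[C@H:6]1[CH:2]=[C:1](C(=O)N(C)C)[C:4]1=O` and `CO[C@H:6]1[CH:2]=[C:1](C2CC2)[C:4]1=O`. The ring carbonyl sits on C4 and the methoxy group on C6, while C1 and C2 share the ring double bond. The group that varies stands on C1: dimethylcarbamoyl in one member, cyclopropyl in the other.

B: And what has to change in the step?

A: `CO[C@H:6]1[CH:2]=[C:1](C(=O)N(C)C)[C:4]1=O>>CO/[CH:6]=[CH:2]/[C:1](C(=O)N(C)C)=[C:4]=O` shows it for the dimethylcarbamoyl member, and the cyclopropyl member has the same atoms at work. C4-C6 breaks. C4-C1 rises to a double bond, C2-C6 rises to a double bond, and C1-C2 drops to a single bond.

B: Then the varied group stands on neither end of the breaking bond.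

A: Right. C1 is bonded to C4, one end of that bond, and C1 is also part of two bonds whose order changes.

B: What would one expect from the structures alone?

A: The forecaster reasoned that the group would act only electronically, through conjugation with the ketene forming across C1 and C4. It reasoned that a cyclopropyl group would mostly benefit the closed reactant, since donation into the terminal carbon of a ketene should bring no help. It expected the dimethylcarbamoyl group to take up electron density from that carbon as the ring opens. In the reactant that group would be cross-conjugated with the ring carbonyl, and the forecaster thought the transition state should benefit more than the reactant. The forecaster concluded that the dimethylcarbamoyl member should have the lower barrier, and it guessed the size of the gap between the two. Barriers are counted from the reactant at its lowest located minimum; unless something else is named they are given in electronic energy, in the gas phase, at ωB97M-V/def2-TZVP//B3LYP-D3(BJ)/def2-SVP. On the ordering of the two barriers, the blind forecast that the dimethylcarbamoyl member would have the lower barrier holds: the barrier in electronic energy above the reactant at its lowest located minimum at ωB97M-V/def2-TZVP//B3LYP-D3(BJ)/def2-SVP in the gas phase for the dimethylcarbamoyl member, 23.5 kcal/mol, is lower than that for the cyclopropyl member, 26.6 kcal/mol. The blind forecast of 2.0 kcal/mol for the gap by which the dimethylcarbamoyl member would lie below the other, both barriers taken in electronic energy above the reactant at its lowest located minimum at ωB97M-V/def2-TZVP//B3LYP-D3(BJ)/def2-SVP in the gas phase, came out 1.1 kcal/mol too small, which counts as a hit.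

B: Stated from one member to the other?

A: The barrier in electronic energy above the reactant at its lowest located minimum at ωB97M-V/def2-TZVP//B3LYP-D3(BJ)/def2-SVP in the gas phase of the cyclopropyl member lies 3.1 kcal/mol above that of the dimethylcarbamoyl member.

B: Now the transition states, one member beside the other. C4 and C6 are the atoms that part. What charge do they carry?

A: Bond orders are Wiberg bond orders in the IAO basis and charges are IAO charges, at B3LYP-D3(BJ)/def2-SVP. For these two atoms, the two members are about the same in the charge on C4 and the charge on C6, all at the transition state.

B: And the place of each saddle point along the path?

A: The transition state is central in both members.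

B: Where does each step end?

A: The ring opens to `CO/C=C/C(=C=O)C(=O)N(C)C` in the dimethylcarbamoyl member and to `CO/C=C/C(=C=O)C1CC1` in the cyclopropyl member. The reaction energy in electronic energy between the separate, relaxed molecules of the two sides at ωB97M-V/def2-TZVP//B3LYP-D3(BJ)/def2-SVP in the gas phase for the dimethylcarbamoyl member, -5.4 kcal/mol, is lower than that for the cyclopropyl member, -1.7 kcal/mol.

B: And the barriers from the energies of the geometry optimisation itself?

A: The barrier in electronic energy above the reactant at its lowest located minimum at B3LYP-D3(BJ)/def2-SVP in the gas phase for the cyclopropyl member, 22.3 kcal/mol, is higher than that for the dimethylcarbamoyl member, 20.2 kcal/mol.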